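`C[C:1]1=[C:6](F)[CH2:7]O[CH2:3]1>>C[c:1]1[c:6](F)[cH:7]o[cH:3]1.[H][H]`

`C[C:1]1=[C:6](Oc2ccccc2)[CH2:7]O[CH2:3]1>>C[c:1]1[c:6](Oc2ccccc2)[cH:7]o[cH:3]1.[H][H]`

One class holds both reactions shown: taken from left to right as drawn, either one is a loss of dihydrogen from a five-membered ring (a 1,4-elimination across the ring).

The single change between the two structures is the group on C6: a fluorine atom in the fluoro member, and in the phenoxy member a phenoxy group, bonded to C6 through its oxygen atom. The left-hand side of each reaction holds one molecule, a five-membered ring with one oxygen atom. C7 and C3 are the two ring carbons bonded to that oxygen, and each bears two hydrogens there. The right-hand side holds two molecules: the ring, with one hydrogen on each of C7 and C3, and dihydrogen. In both reactions H7-H3 is the new bond, while H7-C7 and C3-H3 are gone. Within the ring, C6-C1 drops to a single bond, C7-C6 rises to a double bond, and C1-C3 rises to a double bond. On each side the changed group stands on C6, an atom of two of these ring bonds. C6 is next to C7, the carbon that holds H7 on the left-hand side. C3, the carbon that holds H3 there, lies further off, with C1 between it and C6.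

Only the medium changes; the reaction energies stay electronic and at B3LYP-D3(BJ)/def2-SVP; both reaction energies are defined alike: the difference between the separate, relaxed molecules of the two sides, with the left-hand side subtracted; the structures of reactants and products were optimised once, in the gas phase, and both media use them; lower means more negative or less positive, and a lower member is named only where the two differ by more than 1.0 kcal/mol. In the gas phase the reaction energy of the fluoro member is 17.0 kcal/mol and that of the phenoxy member 15.5 kcal/mol; the difference comes to 1.5 kcal/mol, and the lower value belongs to the phenoxy member. The reaction energies in a conductor-like polarizable continuum model of acetonitrile are 17.2 kcal/mol (the fluoro member) and 15.8 kcal/mol (the phenoxy member); the two differ by 1.4 kcal/mol, with the phenoxy member the lower. Run the phenoxy member's reaction forwards and the fluoro member's backwards, on paper: the energy of that exchange is the phenoxy member's reaction energy less the fluoro member's. Putting the conductor-like model of acetonitrile in place of the gas phase shifts the fluoro member's reaction energy by +0.2 kcal/mol and the phenoxy member's by +0.3 kcal/mol; the difference was -1.5 kcal/mol and becomes -1.4 kcal/mol: a change of 0.1 kcal/mol. In this class, where 213 pairs of 178 reactions are counted, 0.1 kcal/mol is the median size of a difference's change, 1.1 kcal/mol that of a reaction energy's shift; in eight pairs out of ten the change is 0.3 kcal/mol or less; ranking is possible in the gas phase for 88 pairs: in the conductor-like model of acetonitrile the ranking comes out the same in 82, opposite in none, too close to call in 6; this pair was itself counted. On a further pair from this class, estimate the difference in the conductor-like model of acetonitrile by the one in the gas phase; eight times out of ten the two lie within 0.3 kcal/mol; the ranking is kept in 82 of 88 ranked pairs; for a single reaction energy the median shift is 1.1 kcal/mol, two times the difference's 0.1 kcal/mol or more; the accuracy of the continuum model is not what these counts test. The rule, applied to this pair, misses by 0.1 kcal/mol, within the 0.3 kcal/mol allowed; and the phenoxy member keeps the lower reaction energy from the gas phase to the conductor-like model of acetonitrile.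

How often such an estimate holds was counted on some computed cases of the class; for further cases it may hold less often.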